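Read the groups off the drawing: in `O[C:1](O)=[O:6].C1[CH2:7][CH:5]1[OH:9]>>O[C:1](O)([OH:6])[CH2:7]C[CH:5]=[O:9]` C1 carries two hydroxyl groups and a double-bonded oxygen, O6, while C5, a ring carbon, carries the hydroxyl oxygen O9 with its hydrogen H9 and stands next to the ring methylene C7. The steps of one class all share one pattern of changing bonds between the same elements; in this step a carbon-carbon bond forms, a hydrogen-oxygen bond forms, a carbon-carbon bond breaks, a hydrogen-oxygen bond breaks, a carbon-oxygen single bond becomes a double bond and a carbon-oxygen double bond becomes a single bond; the members are steps that start from two molecules, taken from a public data set and computed anew. Of a structure only the changing bonds, and which of them have an atom in common, decide on membership; 10 non-hydrogen atoms is the largest member's size.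

One molecule is carbonic acid, with C1 as its only carbon. The other is cyclopropanol, a three-membered ring of C5, C7 and one further methylene carbon that has no label. Besides its hydroxyl group, C5 carries one hydrogen; C7 carries two. C1-C7 forms, joining the carbon of the acid to the ring methylene. C7-C5 breaks, and that opens the three-membered ring. O9-H9 breaks and O6-H9 forms, which moves H9 from the hydroxyl oxygen of the ring to the oxygen on C1. C5-O9 rises to a double bond, and C1-O6 drops to a single bond. The product is an open chain of four carbons: C1 now bears three hydroxyl groups and the methylene C7, and C5 is an aldehyde carbon.

Both barriers are electronic energies in the gas phase, counted from the separated molecules, on geometries from B3LYP-D3(BJ)/def2-SVP. +7.4 kcal/mol: by so much this step's barrier moves from B3LYP-D3(BJ)/def2-SVP, 36.4 kcal/mol, to ωB97M-V/def2-TZVP, 43.8 kcal/mol. The class's own record, 119 steps computed alike: a median move of +9.9 kcal/mol, eight of ten from +7.4 kcal/mol to +12.7 kcal/mol: this step lies at the lower edge of that span. For a next step of this class computed alike, add the class's median to its barrier at B3LYP-D3(BJ)/def2-SVP and allow 2.8 kcal/mol either way for the barrier at ωB97M-V/def2-TZVP: in the class itself that held for eight of ten or more of the steps. 7.4 kcal/mol is this step's miss with nothing added, 2.5 kcal/mol its miss with the median added (36.4 kcal/mol gives 46.3 kcal/mol, against 43.8 kcal/mol at ωB97M-V/def2-TZVP); the second is within the allowance. This step belongs to the 119 steps counted.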